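`O=[S:3]1(=O)[CH2:9][C:1](F)=[CH:2][C@@H:4]1c1ccccc1`

C9-S3 and C4-S3 are the two bonds that have to break in `O=[S:3]1(=O)[CH2:9][C:1](F)=[CH:2][C@@H:4]1c1ccccc1>>O=[S:3]=O.F[C:1](=[CH2:9])/[CH:2]=[CH:4]/c1ccccc1`, and the drawing asks for no bond between atoms that were apart. The starting material is one molecule, a five-membered ring made of S3, C9, C1, C2 and C4. S3 carries two oxygens, each drawn with a double bond, and sits between C9 and C4 in the ring. C9 is a methylene group. C1 bears a fluorine and is joined to C2 by the ring's one carbon-carbon double bond, and C2 carries one hydrogen. C4 bears a phenyl group and one hydrogen, and it is the ring's stereogenic centre. S3 leaves with its two oxygens as sulfur dioxide. What remains is an open chain of four carbons, the diene: C9-C1 rises to a double bond, C2-C4 rises to a double bond, and C1-C2 drops to a single bond. C9 ends as a terminal methylene group, and the stereogenic centre at C4 is gone.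

Of this reaction's class 36 reactions are computed by us and summarised on a card (the numbers of one class's reactions, counted together); each is, as drawn, a cheletropic loss of sulfur dioxide from a 3-sulfolene to a diene; these reactions all start from a 2-methyl-3-sulfolene with a group at position 3, or a 2-phenyl-3-sulfolene with a group at position 3 or 4; of each the card counts the path that forms the new stereogenic double bond in the (E) form. The setting: electronic energy, ωB97M-V/def2-TZVP//B3LYP-D3(BJ)/def2-SVP, the gas phase; a barrier is measured from the minimum at the reactant end of the path. With 36.9 kcal/mol as their median, eight of ten of the card's barriers fall between 29.6 kcal/mol and 38.4 kcal/mol. The card's test on itself: each member is left out in turn and given the median of the others; the mean absolute error is 2.7 kcal/mol, and 53% of the estimates lie within two kcal/mol. This reaction's own estimate, made without it, is 36.9 kcal/mol. This reaction's calculated barrier is 28.0 kcal/mol. The range of eight in ten of the card's barriers has this one under its lower end. The estimate came out 8.9 kcal/mol too high, a miss larger than the card's mean error of 2.7 kcal/mol. The card tells the two breaking bonds by their length: in each of its reactions the shorter one and the longer one; at the saddle point, in eight of ten of the card's reactions the shorter breaking bond (C9-S3 here) measures between 2.13 Å and 2.29 Å; the card's estimate is 2.22 Å, the calculated length 2.13 Å; in eight of ten of the card's reactions the longer breaking bond (C4-S3 here) measures between 2.41 Å and 2.49 Å; the card's estimate is 2.46 Å, the calculated length 2.44 Å.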